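`N[c:5]1[nH][c:6](O)[cH:1][cH:8]1`

An amino group sits on C5 and a hydroxy group on C6 in `N[c:5]1[nH][c:6](O)[cH:1][cH:8]1`, a five-membered aromatic ring of four carbons and one nitrogen. The ring nitrogen carries a hydrogen and is bonded to both C5 and C6. C1 and C8 each bear a hydrogen; C1 is bonded to C6, and C8 to C5.

Which step starts from this molecule? The step as drawn is `N[c:5]1[nH][c:6](O)[cH:1][cH:8]1>>N[C@:5]12N[C@@:6]1(O)[CH:1]=[CH:8]2`, with one molecule on each side. In this step, as in every member of its class, a carbon-carbon bond forms, an aromatic carbon-carbon bond becomes a double bond, two aromatic carbon-carbon bonds become single bonds and two aromatic carbon-nitrogen bonds become single bonds; the members are steps that start from one molecule, all from two public data sets and recomputed here. The sorting looks at the changing bonds and at which of them share an atom, at nothing beyond in the molecule; the members hold up to 9 non-hydrogen atoms.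

Which bonds change between the labelled atoms? C5 and C6 stand on either side of the ring nitrogen, and C5-C6 forms across the ring. C5-C8 drops to a single bond. C1-C6 drops to a single bond. C8-C1 rises to a double bond.

What is new in the product? The molecule `N[C@:5]12N[C@@:6]1(O)[CH:1]=[CH:8]2` holds a three-membered ring with the nitrogen in it and an all-carbon four-membered ring, and the two rings share the new bond. C5 now bears the amino group, the ring nitrogen, C6 and C8, all by single bonds. C6 bears the hydroxy group, the ring nitrogen, C5 and C1 in the same way. Both are drawn as stereocentres. C1 and C8 each keep one hydrogen on the double bond.

Measured from the minimum at the reactant end of the path, the two barriers share one level, B3LYP-D3(BJ)/def2-SVP, which also gave geometries and harmonic frequencies; the gas counts as ideal, 1 atm, 298.15 K; in this class one molecule passes through the saddle point. To the electronic barrier are added the changes in zero-point energy and thermal enthalpy and the entropy term, which is minus the temperature times the change in entropy. A correction of -2.5 kcal/mol leads from this step's barrier of 98.5 kcal/mol in electronic energy to 96.0 kcal/mol in free energy. Four in five of 58 counted steps of the class show a correction from -2.8 kcal/mol to -0.9 kcal/mol, median -1.8 kcal/mol; this step's correction lies inside that range. The rule to carry over: electronic barrier less 1.8 kcal/mol gives the barrier in free energy, within 1.0 kcal/mol for at least four in five counted steps. Here: 96.7 kcal/mol with the median correction, 96.0 kcal/mol by the calculation: 0.7 kcal/mol apart, inside the margin.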